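Which groups sit on or next to the reacting atoms in `c1cc([N+:4]([CH-:5][CH:9]=[CH2:1])=[CH2:2])co1>>c1cc([N:4]2[CH:5]=[CH:9][CH2:1][CH2:2]2)co1`? The step drawn here, read from left to right, is a 1,5-electrocyclisation of a C-vinyl azomethine ylide.

C2 is a methylene end, doubly bonded to N4. C1 is the methylene end of the vinyl group, doubly bonded to C9. Each of these two carbons carries two hydrogens and nothing else beyond the bond just named and its link into the chain. N4 bears the formal positive charge and a furan ring, attached through a ring carbon that is not adjacent to the ring oxygen. C5 carries one hydrogen and the formal negative charge, and it links N4 to the vinyl group.

What is the molecule on the left? It is an open chain of five atoms, running from C2 through N4, C5 and C9 to C1, with opposite formal charges on two neighbouring atoms and a furan ring as its one branch.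

What is the molecule on the right? It holds a five-membered ring with one nitrogen atom and one carbon-carbon double bond, carries a furan ring on that nitrogen, and shows no formal charges.

Which bonds differ between the two sides? C2-C1 is the new bond, and it closes the ring. None is gone outright. N4-C2 drops to a single bond, and C9-C1 drops to a single bond. C5-C9 rises to a double bond.

Geometries, harmonic frequencies and energies are all computed at B3LYP-D3(BJ)/def2-SVP in the gas phase; the two reaction energies told here are taken between the reactant and the product, each at its lowest located minimum, as the product side's energy less the reactant side's; the class is one in which one molecule becomes another; 298.15 K, every species an ideal gas at 1 atm.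

This step has an electronic reaction energy of -41.9 kcal/mol; in free energy it stands at -39.4 kcal/mol: a correction of +2.5 kcal/mol.

By itself the entropy term is +0.8 kcal/mol: no molecule is gained or lost, so little free motion is traded for vibration or back; zero-point energy and thermal enthalpy make up the other +1.7 kcal/mol of the correction.

Taking every class together, over 14,077 computed steps in which one molecule becomes another, none larger than 26 non-hydrogen atoms, around a median of 0.0 kcal/mol, four in five of the corrections lie from -1.7 kcal/mol to +2.8 kcal/mol; for a step whose class is not counted, that gives: the electronic reaction energy as it stands, margin 2.8 kcal/mol.

For the 124 steps counted in this class alone the correction has a median of +2.7 kcal/mol and spans +2.1 kcal/mol to +3.2 kcal/mol in four cases of five; this step's own correction lies inside that range.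

On a further step of the class the estimate of the reaction energy in free energy is its electronic reaction energy plus 2.7 kcal/mol, give or take 0.6 kcal/mol, that range's farthest reach from its median; it is the correction's spread that the margin measures: how accurate the reaction energy is at this level is another matter.

Here the rule by the count of molecules leaves -41.9 kcal/mol as it stands, and the calculation gives -39.4 kcal/mol: a gap of 2.5 kcal/mol, inside that rule's margin of 2.8 kcal/mol.

With the class known, -41.9 kcal/mol plus 2.7 kcal/mol comes to -39.2 kcal/mol, which leaves 0.2 kcal/mol to the computed -39.4 kcal/mol, inside the class's margin of 0.6 kcal/mol; on this step the class's rule is the closer of the two.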